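Both reactions join the same aldehyde, `CN(C)C(=O)CC=O`, to a diene, and in both the same atoms react; the methyl case is drawn as `C[C:5]([CH:9]=[CH2:2])=[CH2:3].CN(C)C(=O)C[CH:6]=[O:4]>>CN(C)C(=O)C[C@H:6]1[CH2:3][C:5](C)=[CH:9][CH2:2][O:4]1`. Two bonds form, C3-C6 and C2-O4, and a six-membered ring closes. In the same step C6-O4 drops to a single bond, as do C3-C5 and C9-C2, while C5-C9 rises to a double bond.

One group differs. The diene `[CH2:2]=[CH:9][C:5](=[CH2:3])C` carries a methyl group on C5, and the diene `[CH2:2]=[CH:9][C:5](=[CH2:3])C=O` carries a formyl group on that same atom. C5 takes part in neither new bond; it is joined directly to C3, and C9 stands between it and C2. What does this one group do to the barrier? And which of the two new bonds, the one at C3 or the one at C2, differs between the members at the transition state?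

Energies enter here: the level is ωB97M-V/def2-TZVP//B3LYP-D3(BJ)/def2-SVP in the gas phase, the energies are given in electronic energy and a barrier is counted from the separated molecules, unless something else is named. Each member's transition state is the endo one; the exo paths are not compared here. From the methyl member to the formyl member the barrier in electronic energy above the separated molecules at ωB97M-V/def2-TZVP//B3LYP-D3(BJ)/def2-SVP in the gas phase goes down by 3.4 kcal/mol, from 24.1 kcal/mol to 20.7 kcal/mol. Beside this stands a second pair of barriers: the barrier in electronic energy above the separated molecules at B3LYP-D3(BJ)/def2-SVP in the gas phase for the methyl member, 18.4 kcal/mol, is higher than that for the formyl member, 14.8 kcal/mol.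

For the transition states, bond orders are Wiberg bond orders in the IAO basis and charges are IAO charges, at B3LYP-D3(BJ)/def2-SVP. As for the position on the path, the transition state is central in both members. C3 is the atom bonded to C5, and C3-C6 is the bond to look at now. The methyl member shows lengths of 2.01 Å for C3-C6 and 2.10 Å for C2-O4 at the transition state of the methyl member, and the formyl member shows lengths of 2.01 Å for C3-C6 and 2.02 Å for C2-O4 at the transition state of the formyl member. Across the two members, the two members are about the same in the C3-C6 distance, the charge on C3, the charge on C2 and the charge on C6, all at the transition state. The other new bond is C2-O4: C2-O4 at the transition state of the methyl member, 2.10 Å, is longer than that bond at the transition state of the formyl member, 2.02 Å. Within the methyl member, at the transition state of the methyl member, C3-C6 is further along than C2-O4. At the end of the step, the reaction energy in electronic energy between the separate, relaxed molecules of the two sides at ωB97M-V/def2-TZVP//B3LYP-D3(BJ)/def2-SVP in the gas phase for the methyl member, -29.0 kcal/mol, is higher than that for the formyl member, -32.8 kcal/mol.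

O4, the carbonyl oxygen of the aldehyde, belongs to both C2-O4 and C6-O4, and there the charge on O4 at the transition state of the formyl member, -0.43 e, is more positive than that at the transition state of the methyl member, -0.47 e. Does the charge on O4 go along with the barrier in this pair?

In this pair the lower barrier in electronic energy above the separated molecules at ωB97M-V/def2-TZVP//B3LYP-D3(BJ)/def2-SVP in the gas phase goes with the less negative charge on O4 at the transition state.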